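Start with what sits where on the drawing. `COC(=O)[N:7]=[N+:9]=[N-:6]` is an azide with a methoxycarbonyl group on N7, and the nitrogen chain runs on through N9 to the bare end atom N6. `COC(OC)[C:5]#[C:1]C` is an internal alkyne: C5 carries a dimethoxymethyl group, an acetal carbon with two methoxy groups, and C1 carries a plain methyl group. The two ends of the azide differ, and the two ends of the triple bond differ too, so two products can be drawn. Either one is a triazole, a five-membered ring with three nitrogens in a row and two carbons. A chemist who wants one of them cares about where the methyl and the acetal land.

Path 1 runs as `COC(=O)[N:7]=[N+:9]=[N-:6].COC(OC)[C:5]#[C:1]C>>COC(=O)[n:7]1[n:9][n:6][c:5](C(OC)OC)[c:1]1C`. Here N7-C1 and N6-C5 form, and the methyl group ends up beside the nitrogen that bears the ester. Path 2 runs as `COC(=O)[N:7]=[N+:9]=[N-:6].COC(OC)[C:5]#[C:1]C>>COC(=O)[n:7]1[n:9][n:6][c:1](C)[c:5]1C(OC)OC`. Here N7-C5 and N6-C1 form, and the acetal carbon ends up beside that nitrogen. In both paths N9 stays between N7 and N6 and takes on no new partner, and no bond breaks as drawn. The ester and the two methoxy groups come through untouched.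

From these structures the forecaster reasoned that path 2 would push the ester on N7 against the large dimethoxymethyl group on C5. It argued that the bond to the substituted nitrogen would be the more developed one and that this contact would cost real energy. The forecaster thought that the azide would be the electron-poor partner and that its empty orbital would have its largest lobe on N6. It reasoned that the methyl group would push the density of the filled alkyne orbital toward C5. It argued that the acetal group would polarise the triple bond the same way and that C5 would be the nucleophilic end. The forecaster judged that pairing N6 with C5 and N7 with C1 would suit both arguments. The forecaster expected that path 1 would have the lower barrier.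

Unless something else is named, barriers are counted from the separated molecules and given in electronic energy, in the gas phase, at ωB97M-V/def2-TZVP//B3LYP-D3(BJ)/def2-SVP. On the two orientations, the blind forecast that path 1 would have the lower barrier does not hold: the barrier in electronic energy above the separated molecules at ωB97M-V/def2-TZVP//B3LYP-D3(BJ)/def2-SVP in the gas phase on path 1, 20.1 kcal/mol, and that on path 2, 20.1 kcal/mol, are about the same. The barrier in electronic energy above the separated molecules at ωB97M-V/def2-TZVP//B3LYP-D3(BJ)/def2-SVP in the gas phase of path 2 and that of path 1 lie 0.0 kcal/mol apart, which counts as about the same, and path 1 and path 2 lie too close to name a winner.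

Where do the new bonds stand at each of these two saddle points? Bond orders are Wiberg bond orders in the IAO basis, at B3LYP-D3(BJ)/def2-SVP. Path 1 is making N7-C1 and N6-C5. N7-C1 at the transition state of path 1, 2.27 Å, is longer than N6-C5, 2.11 Å. Path 2 swaps the partners of the two carbons. N6-C1 at the transition state of path 2, 2.14 Å, is shorter than N7-C5, 2.20 Å. At the transition state of path 2, N6-C1 and N7-C5 are about equally far along. The forecaster's guess that the bond to the substituted nitrogen would be the more developed one does not hold: it is the longer new bond at both saddle points.

Now the two structures side by side. The mean share of their change in bond order that the two forming bonds have made at the transition state of path 1, 22%, and that at the transition state of path 2, 23%, are about the same. On how evenly the two new bonds develop, the synchronicity at the transition state of path 2, 0.95, is larger than that at the transition state of path 1, 0.87. Seen along the whole path, the transition state is early in both paths.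

Then come the two triazoles themselves, each set against the starting molecules. The reaction energy in electronic energy between the separate, relaxed molecules of the two sides at ωB97M-V/def2-TZVP//B3LYP-D3(BJ)/def2-SVP in the gas phase on path 2, -66.1 kcal/mol, is higher than that on path 1, -68.4 kcal/mol. A second pair of barriers stands beside the first: the barrier in electronic energy above the separated molecules at B3LYP-D3(BJ)/def2-SVP in the gas phase on path 1, 13.4 kcal/mol, and that on path 2, 12.4 kcal/mol, are about the same.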